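`Fc1c(F)c(F)c([C@@H:2]([F:3])[CH2:1][SiH3:7])c(F)c1F`

The bonds at issue are Si7-F3, Si7-C1 and C2-F3, in this reaction: `Fc1c(F)c(F)c([C@@H:2]([F:3])[CH2:1][SiH3:7])c(F)c1F>>Fc1c(F)c(F)c([CH:2]=[CH2:1])c(F)c1F.[F:3][SiH3:7]`. As drawn, from left to right, this step is a four-centre beta-elimination of a 2-substituted ethylsilane. The reactant, `Fc1c(F)c(F)c([C@@H:2]([F:3])[CH2:1][SiH3:7])c(F)c1F`, is one neutral molecule: a benzene ring with a two-carbon chain on it. Five ring positions carry fluorine, and the sixth holds the chain through C2. C2 is a stereocentre as drawn, and it bears the ring, one hydrogen, F3 and C1. C1 is a methylene carbon bonded to C2 and to the silyl group, whose silicon, Si7, also carries three hydrogens. F3 stands on C2 and Si7 stands on C1, so the fluorine and the silicon sit on neighbouring carbons, with the C1-C2 bond between them. Two bonds break and one forms. Si7-F3 forms between two atoms that share no bond in the reactant. Si7-C1 breaks, which takes the silyl group off the chain. C2-F3 breaks, which takes the fluorine off the ring-bearing carbon. C1-C2 rises to a double bond. One molecule gives two: `[CH2:1]=[CH:2]c1c(F)c(F)c(F)c(F)c1F`, where C2 now bears only the ring, one hydrogen and C1 and is no stereocentre, and C1 ends as a terminal methylene; and `[F:3][SiH3:7]`, where Si7 bears F3 and three hydrogens. In this class one molecule passes through the saddle point; level, geometries and harmonic frequencies: B3LYP-D3(BJ)/def2-SVP, gas phase; both barriers count from the reactant at its lowest located minimum. No vibration is ever at rest; what all of them keep at absolute zero is the zero-point energy, and its change enters the barrier. This step's barrier: 32.8 kcal/mol in electronic energy, 31.4 kcal/mol with zero-point energy; the correction is -1.4 kcal/mol. The class is counted over 138 steps: their median correction is -1.5 kcal/mol, and four in five of them fall between -1.8 kcal/mol and -1.1 kcal/mol; the step told here lies inside that range. For a further step of the class: its electronic barrier less 1.5 kcal/mol, margin 0.4 kcal/mol: enough in at least four of five counted steps. Applied here the rule yields 31.3 kcal/mol, the calculation 31.4 kcal/mol; that leaves 0.1 kcal/mol, which is inside the margin.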